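What can be read off the drawings before any number is asked for? The hydroxy member is `C/[CH:2]=[C:4](N)\[C:6](O)=[C:1](/N)O`, and its product is `C[C@@H:2]1[C@:1](N)(O)[C:6](O)=[C:4]1N`. The methyl member is `C/[CH:2]=[C:4](N)\[C:6](C)=[C:1](/N)O`, and its product is `C[C@@H:2]1[C@:1](N)(O)[C:6](C)=[C:4]1N`. In both, C1 carries an amino group and a hydroxy group, C2 carries a methyl group and a hydrogen, and C4 carries an amino group. C1-C2 forms, and with it a four-membered carbon ring stands in the product. The group that varies stands on C6. C6 is bonded to C1 and to C4; it is a neighbour of one atom of the new bond and has no part in that bond itself.

What would one make of this without a calculation? The forecaster reasoned that a group on an inner carbon of the diene could act only through the electronic state of the reactant and of the transition state. It reasoned that in the hydroxy member several lone-pair groups would sit on one double bond and would push against one another and against the filled pi bond. The forecaster thought that this would leave the hydroxy reactant less comfortable than the methyl one, and that the repulsion would be relieved at the transition state. The methyl reactant was expected to lack this destabilisation. The forecaster therefore expected the hydroxy member to have the lower barrier, by a small margin.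

To test this, one has to know how the energies are counted: energies are given in electronic energy at B3LYP-D3/TZVP in the gas phase, unless something else is named, and a barrier is counted from the reactant as the data set optimised it on its own. The energies are the RGD1 data set's own, at B3LYP-D3/TZVP; the set assigned each saddle point to its reaction with a trained classifier and reports no path followed from any of them at a DFT level; bond orders and charges are ours, at B3LYP-D3(BJ)/def2-SVP on the data set's geometries. On which member comes out below the other, the blind forecast that the hydroxy member would have the lower barrier holds: the barrier in electronic energy at B3LYP-D3/TZVP in the gas phase (above the reactant as the data set optimised it on its own) for the methyl member, 39.8 kcal/mol, is higher than that for the hydroxy member, 37.4 kcal/mol. The barrier in electronic energy at B3LYP-D3/TZVP in the gas phase (above the reactant as the data set optimised it on its own) of the hydroxy member lies 2.4 kcal/mol below that of the methyl member. As to the size of that difference, the blind forecast of 2.0 kcal/mol for the gap by which the hydroxy member would lie below the other, both barriers taken in electronic energy at B3LYP-D3/TZVP in the gas phase (above the reactant as the data set optimised it on its own), came out 0.4 kcal/mol too small, which counts as a hit.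

Does the barrier difference come with a difference in where the step finishes energetically? The two products can be set side by side: the reaction energy in electronic energy at B3LYP-D3/TZVP in the gas phase (between the molecules of the two sides, each as the data set optimised it on its own) for the methyl member, 8.6 kcal/mol, and that for the hydroxy member, 8.7 kcal/mol, are about the same.

What does the saddle point itself look like in each member? That question needs a measure of bonding: the bond orders are of Wiberg's kind, in the IAO basis, at B3LYP-D3(BJ)/def2-SVP on the data set's geometries. The bond to ask about is the new one, C1-C2, whose atom C1 is the neighbour of the varied position. For it, the share of its change in bond order that C1-C2 has made at the transition state of the methyl member, 40%, and that at the transition state of the hydroxy member, 42%, are about the same. On the position of the saddle point between the two sides, the transition state is central in both members.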